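Question: which bonds change in the step `FC(F)(F)[C:3]([CH:1]=[C:7]=[O:9])=[O:5].COCC[C:10](C)=[O:2]>>COCC[C@@:10]1(C)[O:5][C:3](C(F)(F)F)=[CH:1][C:7](=[O:9])[O:2]1`, and how high is its barrier?

Begin with the groups on and next to the reacting atoms. In `[O:9]=[C:7]=[CH:1][C:3](=[O:5])C(F)(F)F` a trifluoromethyl group is attached to the ketone carbon C3, whose oxygen is O5. Next to C3 stands C1, which bears one hydrogen and is doubly bonded to C7, and C7 is in turn doubly bonded to O9, so this end of the molecule is a ketene unit. In `COCC[C:10](C)=[O:2]` the ketone carbon C10 carries a methyl group and a methoxyethyl chain, and its oxygen is O2. The methoxy oxygen of that chain bears no label and keeps its bonds as drawn.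

Now read the other side of the arrow. The product `COCC[C@:10]1(C)[O:2][C:7](=[O:9])[CH:1]=[C:3](C(F)(F)F)[O:5]1` holds a six-membered ring of two oxygens and four carbons. Walking round it gives C10, O5, C3, C1, C7, O2 and back to C10. Each partner's oxygen has therefore become bonded to a carbon of the other partner. Two bonds form, O5-C10 and C7-O2, and no bond breaks outright, so every atom of both partners reappears in the product. The remaining changes belong to the same step: C3-C1 rises to a double bond, while O5-C3, C1-C7 and C10-O2 each drop to a single bond. O9-C7 is drawn double on both sides of the arrow, and in the product it is the carbonyl group of a ring ester. The trifluoromethyl group now stands on the ring double bond at C3, and C1 keeps its hydrogen. C10 now carries four different groups, O5, O2, the methyl group and the methoxyethyl chain, and is drawn as a stereocentre.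

How high is the climb to this ring?

No structure was relaxed in a solvent: each number there rests on single points at the gas-phase geometries and is set against the gas phase; energies are electronic, at B3LYP-D3(BJ)/def2-SVP, the barrier counted from the complex of the two partners; 0.5 kcal/mol or less counts as about the same.

For this step the calculation gives a barrier of 5.8 kcal/mol in the gas phase.

Acetonitrile raises the barrier by 0.1 kcal/mol in the conductor-like model and lowers it by 0.6 kcal/mol in SMD: the first counts as about the same as in the gas phase.

Toluene raises the barrier by 0.1 kcal/mol in the conductor-like model and lowers it by 0.4 kcal/mol in SMD: both count as about the same as in the gas phase.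

In the conductor-like model the barrier comes out about the same in acetonitrile and in toluene: 0.0 kcal/mol apart.

By charge is meant the IAO charge.

The labelled atoms are the ketene atoms C1, C7 and O9, the ketone carbon C3 with its oxygen O5, and the ketone carbon C10 with its oxygen O2; at them O5-C10 and C7-O2 form, C3-C1 rises to a double bond, and O5-C3, C1-C7 and C10-O2 drop to single bonds.

The labelled atoms bear about as much charge, whatever its sign, at the transition state as at the reactant end of the path.

In every 100 steps computed alike whose labelled atoms bear about as much charge, signs aside, at the transition state, acetonitrile in the conductor-like model lowers the barrier in 46, raises it in 18 and leaves it about the same in 36: this step belongs to the 36 with about the same barrier; in SMD acetonitrile lowers this step's barrier.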